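`N#CC[C:3](CC#N)=[S+:8][O-:6].CC(=O)[C:5]#[CH:2]`

Five atoms make up the ring in which the bonds change: C3, S8, O6, C5 and C2. The reaction as drawn is `N#CC[C:3](CC#N)=[S+:8][O-:6].CC(=O)[C:5]#[CH:2]>>CC(=O)[C:5]1=[CH:2][C:3](CC#N)(CC#N)[S:8][O:6]1`. The step drawn here, read from left to right, is a 1,3-dipolar cycloaddition of a sulfine (a thiocarbonyl oxide) to an alkyne.

On the left, C3 carries two cyanomethyl groups and is double-bonded to S8, and S8 carries O6. S8 bears a formal positive charge and O6 a formal negative charge. In the partner, C5 and C2 are joined by a triple bond; C5 carries the acetyl group and C2 carries a hydrogen. On the right stands a five-membered ring in which C3 is bonded to S8, C2 and both cyanomethyl groups, and the formal charges are gone. Two bonds form: C3-C2 and O6-C5. C3-S8 drops to a single bond, and C2-C5 drops to a double bond. C3 and O6 are the two ends of the unit C3, S8, O6, and C2 and C5 are the two alkyne carbons, so each end of that unit meets one alkyne carbon. The acetyl group stands on C5, so O6 ends up on the carbon that carries this group.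

Three things stay open: the place of the transition state, its height, and the sequence of the two new bonds. For the path, energies are given in electronic energy at B3LYP-D3(BJ)/def2-SVP in the gas phase, unless something else is named, and a barrier is counted from the complex of the two partners. For the changing bonds, by bond order is meant the Wiberg bond order in the IAO basis, by charge the IAO charge.

Where on the path does the transition state lie? The transition state comes at 33% of the stretch of the path in which the bonds change, and judged by how far the bond changes have come, the transition state is early. At this saddle point the bonds to look at are C3-C2 and O6-C5. 33% into the stretch of the path in which the bonds change, the electronic energy at B3LYP-D3(BJ)/def2-SVP in the gas phase stands at 17.7 kcal/mol above the complex of the two partners; C3-C2 is 2.12 Å long (bond order 0.39), O6-C5 is 2.36 Å long (0.21). The climb to the saddle point comes out as a 17.7 kcal/mol barrier in electronic energy above the complex of the two partners at B3LYP-D3(BJ)/def2-SVP in the gas phase. Beside it stands a 25.5 kcal/mol barrier in electronic energy above the complex of the two partners at ωB97M-V/def2-TZVP//B3LYP-D3(BJ)/def2-SVP in the gas phase.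

Which of the two new bonds has come further at this point? C3-C2 is further along than O6-C5 at the transition state. Do the two bonds change together or one after the other? Along the path C3-C2 changes before O6-C5. Each new bond has its own place on the path: C3-C2 reaches half of its change at 39% of the stretch of the path in which the bonds change, and O6-C5 reaches half of its change at 62% of that stretch. How many stages does the path have? The path has a single stage.

Attention now turns once more to C3-C2 and O6-C5, on the product side of the saddle point. 97% into the stretch of the path in which the bonds change, the electronic energy at B3LYP-D3(BJ)/def2-SVP in the gas phase stands at 36.5 kcal/mol below the complex of the two partners; C3-C2 is 1.55 Å long (bond order 0.97), O6-C5 is 1.44 Å long (0.98). At 97% of that stretch the path is not yet at its end: the energy there lies 22.5 kcal/mol above the minimum at the product end of the path. The step carries a reaction energy of -59.0 kcal/mol in electronic energy between the minima at the two ends of the path at B3LYP-D3(BJ)/def2-SVP in the gas phase. A basis as small as def2-SVP describes oxidised sulfur poorly. With the geometries unchanged, a better level, ωB97M-V/def2-TZVP, gives this step a reaction energy of -49.9 kcal/mol.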